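Which groups sit at the reacting atoms of `C[C@@H:8]([O:1]O)[CH2:9][O:3]N>>C[C@H:8]([O:3]N)[CH2:9][O:1]O`, which bonds change there, and what margin does a further step of its class call for?

The steps of one class all share one pattern of changing bonds between the same elements; in this step two carbon-oxygen bonds form and two carbon-oxygen bonds break; the members are steps that start from one molecule, taken from two public data sets and computed anew. In the steps of one class the same bonds change and the same ones share an atom; the members have at most 9 non-hydrogen atoms.

C8 is a secondary carbon in an open chain: it bears a methyl group, one hydrogen, C9 and a hydroperoxy group attached through O1, whose second oxygen carries a hydrogen. Its neighbour C9 is a methylene carbon: it bears two hydrogens, C8 and an aminooxy group attached through O3, whose nitrogen carries two hydrogens. The reactant is neutral, holds seven non-hydrogen atoms and has no ring as drawn. C8 is a stereocentre; C9 is none. Four bonds change among four atoms. C8-O1 breaks and C9-O3 breaks. C8-O3 forms and C9-O1 forms. At the saddle point, C8, C9, O1 and O3 form a ring of four atoms. In the product C8 bears the aminooxy group through O3 and C9 bears the hydroperoxy group through O1, and the drawing gives C8 the opposite stereo descriptor to the one it has in the reactant.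

Both barriers count from the minimum at the reactant end of the path, at B3LYP-D3(BJ)/def2-SVP, with geometries and harmonic frequencies of that level, as an ideal gas at 298.15 K and 1 atm; in this class one molecule passes through the saddle point. A free energy of activation holds more than the electronic barrier: the changes in zero-point energy and thermal enthalpy, and the entropy change times minus the temperature. This step's barrier goes from 74.9 kcal/mol in electronic energy to 72.8 kcal/mol in free energy: by -2.1 kcal/mol. Four in five of 127 counted steps of the class show a correction from -4.9 kcal/mol to -2.6 kcal/mol, median -3.5 kcal/mol; this step's correction lies over that range. An estimate for a further step of the class: its electronic barrier with 3.5 kcal/mol taken off, give or take 1.4 kcal/mol; at least four counted steps in five bear that out. Applied here the rule yields 71.4 kcal/mol, the calculation 72.8 kcal/mol; that leaves 1.4 kcal/mol, which is inside the margin; the margin is the greater distance from the median to an end of the range, so a step past the end nearer the median may still fall inside it. On the same geometries the more reliable ωB97M-V/def2-TZVP gives this step an electronic barrier of 82.7 kcal/mol.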